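Read as drawn, the reacting atoms of this step, `C=[C:6]([N:5]=[CH2:1])[NH:2][C:4](=C)C>>C=[C:6]([N+:5](=[CH2:1])[C:4](=C)C)[NH-:2]`, carry few groups. N2 bears one hydrogen and links C6 to C4. C4 bears a methyl group and a methylene end, which together make it the central carbon of an isopropenyl group. C6 bears a methylene end of its own, and N5 links C6 to C1, itself a methylene end on a double bond to N5.

By its class are meant the steps of two public data sets, computed anew, that share its pattern of bonds formed, broken and changed in order between the same elements.

What kind of molecule is the reactant? It is a neutral open chain with three double bonds, one between carbon and nitrogen and two between carbon and carbon. Both nitrogen atoms are bonded to C6, and C6 is the one atom between them. N5 bears no hydrogen, and its lone carbon neighbours are C1 and C6. N2 holds the isopropenyl group.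

Which bonds change? The bond N2-C4 breaks and the new bond C4-N5 forms in the same step, so the isopropenyl group passes from one nitrogen atom to the other, and it arrives intact, with its methyl group and its methylene end on C4. The bonds C1-N5 and N2-C6 are drawn alike on both sides, the one double and the other single.

What is new in the product? It is again an open chain, neutral as a whole, and it now holds two formal charges. N5 bears three carbon atoms, C1, C4 and C6, and a formal positive charge. N2 bears its hydrogen and C6, and a formal negative charge.

Both barriers are electronic energies in the gas phase, counted from the minimum at the reactant end of the path, on geometries from B3LYP-D3(BJ)/def2-SVP.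

This step's barrier reads 68.3 kcal/mol at M06-2X/def2-TZVP and 67.1 kcal/mol at ωB97M-V/def2-TZVP, a move by -1.2 kcal/mol. The class's own record, 59 steps computed alike: a median move of -0.1 kcal/mol, eight of ten from -1.8 kcal/mol to +0.6 kcal/mol: this step lies inside that span. The class's median move, -0.1 kcal/mol, is small: what counts on a next step of this class computed alike is the allowance: the barrier at M06-2X/def2-TZVP with the median added came within 1.7 kcal/mol of the barrier at ωB97M-V/def2-TZVP in eight of ten or more of these steps. For this step the sum is 68.2 kcal/mol and the barrier at ωB97M-V/def2-TZVP 67.1 kcal/mol: 1.1 kcal/mol apart, within the allowance; taken as it is, the barrier at M06-2X/def2-TZVP misses that at ωB97M-V/def2-TZVP by 1.2 kcal/mol; this step is one of the 59 steps counted.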